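`C/[N:7]=[C:9](\C)[O:6][c:1]1ccccc1F>>C[N:7]([C:9](C)=[O:6])[c:1]1ccccc1F`

`CC(=O)c1cccc[c:1]1[O:6]/[C:9](C)=[N:7]/C>>CC(=O)c1cccc[c:1]1[N:7](C)[C:9](C)=[O:6]`

One class holds both reactions shown: taken from left to right as drawn, either one is a Chapman rearrangement.

The single change between the two structures is one ring substituent: the fluoro member carries a fluorine atom where the acetyl member carries an acetyl group. Either group stands on the ring carbon next to C1, an atom whose bonds change, and is bonded directly to none of the other labelled atoms. On the left-hand side of each reaction, that neighbouring carbon lies beside the ring carbon that bears O6; on the right-hand side, it lies beside the same ring carbon, now bearing N7.

The left-hand side of each reaction is an aryl imidate, in which O6 links the ring carbon C1 to C9, and N7 is attached to C9 alone apart from its methyl group. The right-hand side is an amide, in which N7 links the ring to C9. The right-hand side has the new bond C1-N7, and the bond C1-O6 is lost. O6-C9 rises to a double bond, and C9-N7 drops to a single bond.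

The structures of reactants and products were optimised once, in the gas phase, and both media use them; lower means more negative or less positive, and a lower member is named only where the two differ by more than 1.0 kcal/mol; both reaction energies are defined alike: the difference between the reactant and the product, each at its lowest located minimum, with the left-hand side subtracted; the reaction energies compared are electronic ones, from the single level B3LYP-D3(BJ)/def2-SVP. In the gas phase the fluoro member shows a reaction energy of -21.9 kcal/mol, the acetyl member one of -19.8 kcal/mol, so that the fluoro member lies 2.1 kcal/mol lower. In a conductor-like polarizable continuum model of toluene, -22.6 kcal/mol is computed as the reaction energy of the fluoro member, -20.7 kcal/mol as that of the acetyl member; the two differ by 1.9 kcal/mol, with the fluoro member the lower. On paper, the acetyl member's reaction forwards and the fluoro member's backwards add up to an exchange, whose energy is the acetyl member's reaction energy less the fluoro member's. The shifts from the gas phase to the conductor-like model of toluene are -0.7 kcal/mol (the fluoro member) and -0.9 kcal/mol (the acetyl member); that takes the difference from +2.1 kcal/mol to +1.9 kcal/mol: a change of 0.2 kcal/mol. For this class the count runs over 178 pairs, which draw on 132 reactions: the median shift of a reaction energy is 0.7 kcal/mol in size, the median change of a difference 0.2 kcal/mol; eight in ten differences change by 0.5 kcal/mol or less; for the 67 pairs that can be ranked in the gas phase, the ranking in the conductor-like model of toluene is the same in 53, reversed in none and too close to call in 14; that count includes this pair. If the pair is a new one of this class, estimate the difference in the conductor-like model of toluene by the one in the gas phase; eight times out of ten the two lie within 0.5 kcal/mol; the ranking is kept in 53 of 67 ranked pairs; single reaction energies are shifted at least twice as much, 0.7 kcal/mol against 0.2 kcal/mol in the median; the 0.5 kcal/mol reflects how the differences scatter, not how accurate the continuum model is. This pair's own difference changes by 0.2 kcal/mol between the two settings, within the rule's 0.5 kcal/mol; in the gas phase as in the conductor-like model of toluene, the lower reaction energy belongs to the fluoro member.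

How often such an estimate holds was counted on some computed cases of the class; for further cases it may hold less often.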